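`C[C:6]#[N+:3][C-:1](c1ccco1)[CH:2]=[CH2:8]`

Two formal charges sit on neighbouring atoms of the reactant: N3 carries the positive one and C1 the negative one. C1 also bears a furan ring and a vinyl group, in which C2 is the inner carbon and C8 the methylene end. On the other side of N3 stands C6, which carries a methyl group and is drawn with a triple bond to N3. The reaction as drawn is `C[C:6]#[N+:3][C-:1](c1ccco1)[CH:2]=[CH2:8]>>C[C:6]1=[N:3][C:1](c2ccco2)=[CH:2][CH2:8]1`. The step drawn here, read from left to right, is a 1,5-electrocyclisation of a C-vinyl nitrile ylide. Reading the two sides against each other, C6-C8 forms. C2-C8 drops to a single bond. C1-C2 rises to a double bond. C6-N3 is drawn triple on the left and double on the right. The product as drawn holds a five-membered ring and carries no formal charges, and the furan ring appears unchanged on both sides.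

How high does the saddle point between these two structures stand? Is that height a single number, or does it shift from one kind of energy to the next? And where on the energy scale does the path end?

For the numbers that come, barriers are counted from the reactant at its lowest located minimum; unless something else is named they are given in electronic energy, in the gas phase, at ωB97M-V/def2-TZVP//B3LYP-D3(BJ)/def2-SVP. The step faces a 9.0 kcal/mol barrier in electronic energy above the reactant at its lowest located minimum at ωB97M-V/def2-TZVP//B3LYP-D3(BJ)/def2-SVP in the gas phase. Zero-point energy is the next term to enter, and the step then shows an 8.6 kcal/mol barrier in electronic energy with zero-point energy above the reactant at its lowest located minimum at ωB97M-V/def2-TZVP//B3LYP-D3(BJ)/def2-SVP in the gas phase. In the calculation, going from electronic energy to electronic energy with zero-point energy at B3LYP-D3(BJ)/def2-SVP in the gas phase moves the barrier, counted from the reactant at its lowest located minimum, by 0.4 kcal/mol, which counts as about the same. Enthalpy comes next, with a 7.9 kcal/mol barrier in enthalpy above the reactant at its lowest located minimum at ωB97M-V/def2-TZVP//B3LYP-D3(BJ)/def2-SVP in the gas phase. For this kind of energy, going from electronic energy to enthalpy at B3LYP-D3(BJ)/def2-SVP in the gas phase lowers the barrier, counted from the reactant at its lowest located minimum, by 1.1 kcal/mol.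

The free energy of activation is the difference in free energy between the transition state and the reactant in a stated standard state. The harmonic treatment yields a 9.4 kcal/mol barrier in free energy (harmonic, 1 atm) above the reactant at its lowest located minimum at ωB97M-V/def2-TZVP//B3LYP-D3(BJ)/def2-SVP in the gas phase. Alongside it, going from electronic energy to free energy (harmonic, 1 atm) at B3LYP-D3(BJ)/def2-SVP in the gas phase moves the barrier, counted from the reactant at its lowest located minimum, by 0.4 kcal/mol, which counts as about the same. A separate treatment of the low modes yields a 9.3 kcal/mol barrier in free energy (low modes after Grimme, 1 atm) above the reactant at its lowest located minimum at ωB97M-V/def2-TZVP//B3LYP-D3(BJ)/def2-SVP in the gas phase. The standard state is the last choice on this list of terms. Under the other standard state, the harmonic treatment stands at a 9.4 kcal/mol barrier in free energy (harmonic, 1 M) above the reactant at its lowest located minimum at ωB97M-V/def2-TZVP//B3LYP-D3(BJ)/def2-SVP in the gas phase. The treatment of the low modes there gives a 9.3 kcal/mol barrier in free energy (low modes after Grimme, 1 M) above the reactant at its lowest located minimum at ωB97M-V/def2-TZVP//B3LYP-D3(BJ)/def2-SVP in the gas phase.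

The path ends with a -52.7 kcal/mol reaction energy in electronic energy between the minima at the two ends of the path at ωB97M-V/def2-TZVP//B3LYP-D3(BJ)/def2-SVP in the gas phase. The same path shows a -43.3 kcal/mol reaction energy in electronic energy between the minima at the two ends of the path at B3LYP-D3(BJ)/def2-SVP in the gas phase.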